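Look at the drawing with me, `CC1=[CH:2][O:6][C:9](N)=[CH:8]C1>>CC1=[CH:2][CH:8]([C:9](N)=[O:6])C1`, and start with what sits at the reacting atoms: you find an amino group on C9, one hydrogen each on C2 and C8, and a methyl group on the ring carbon next to C2. In this step a carbon-carbon bond forms, a carbon-oxygen bond breaks, a carbon-oxygen single bond becomes a double bond and a carbon-carbon double bond becomes a single bond; the steps of its class, steps that start from one molecule, taken from a public data set and computed anew, all share this pattern of bonds between the same elements. Of a structure only the changing bonds, and which of them have an atom in common, decide on membership; 10 non-hydrogen atoms is the largest member's size.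

What is the reactant? You have one six-membered ring with O6 as its one oxygen, and O6 links C2 to C9. The ring carries two carbon-carbon double bonds: one joins C2 to the methyl-bearing carbon, the other joins C9 to C8. A methylene carbon stands between C8 and the methyl-bearing carbon. Which bonds change? C2-O6 breaks and C2-C8 forms. C9-O6 rises to a double bond, and C9-C8 drops to a single bond. At the saddle point, the reacting atoms C2, O6, C9 and C8 form a ring of four atoms. And what do you have in the product? A new four-membered carbon ring holds C2, C8, the methylene carbon and the methyl-bearing carbon. C8 now bears a primary amide group, built from C9, O6 and the amino group, outside that ring.

Both barriers are electronic energies in the gas phase, counted from the minimum at the reactant end of the path, on geometries from B3LYP-D3(BJ)/def2-SVP. At B3LYP/def2-SVP this step's barrier is 76.9 kcal/mol, at B3LYP-D3(BJ)/def2-SVP 76.8 kcal/mol: a move by -0.1 kcal/mol. For that change the class's median is -0.6 kcal/mol over 82 steps computed alike; eight of ten lie between -1.8 kcal/mol and -0.1 kcal/mol; this step lies at the upper edge of that span. The class moves by -0.6 kcal/mol in the median, by less than its allowance; on a single step the median may help or not; what carries over to a next step computed alike is the barrier at B3LYP/def2-SVP plus the class's median, with an allowance of 1.2 kcal/mol, as an estimate of the barrier at B3LYP-D3(BJ)/def2-SVP: of the steps counted, eight of ten or more bear that out. This step's own barriers, 76.9 kcal/mol at B3LYP/def2-SVP and 76.8 kcal/mol at B3LYP-D3(BJ)/def2-SVP, differ by 0.1 kcal/mol; adding the median gives 76.3 kcal/mol and leaves 0.5 kcal/mol: within the allowance; on this step the median added makes the miss larger, not smaller. This step is itself among the 82 steps counted.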